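`c1ccc(C[C:9](Cc2ccccn2)=[O+:2][O-:8])nc1`

C9 carries two pyridylmethyl groups, and each reaches C9 through a methylene carbon. C9 is double-bonded to O2, which bears a positive formal charge, and O2 is bonded to O8, which bears a negative one. The step as drawn is `c1ccc(C[C:9](Cc2ccccn2)=[O+:2][O-:8])nc1>>c1ccc(C[C:9]2(Cc3ccccn3)[O:8][O:2]2)nc1`. As drawn, from left to right, this step is a closure of a carbonyl oxide to a dioxirane. C9-O8 forms as a new bond, and C9-O2 drops to a single bond. The product holds a three-membered ring.

What should this closure cost, and what should it release? The forecaster reasoned that the three-centre pi system of the reactant would have to be rebuilt into a ring of single bonds. It expected the saddle point to come where the pi bond to O2 was largely lost and the bond to O8 only partly formed. The forecaster thought that the two methylene carbons would donate electron density to C9 and steady the open reactant. That donation should raise the barrier slightly. The forecaster judged the pyridine rings too remote to conjugate with C9. Weak contacts between the rings and O8 might steady the reactant a little further. The forecaster expected energy to be released because an ordinary sigma bond would replace a weak polarized pi system. The ring should draw nothing from the donation, which should trim that release a little.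

How high is the climb in the calculation? Barriers are counted from the reactant at its lowest located minimum; unless something else is named they are given in electronic energy, in the gas phase, at ωB97M-V/def2-TZVP//B3LYP-D3(BJ)/def2-SVP. The saddle point of this closure carries a barrier of 22.8 kcal/mol in electronic energy above the reactant at its lowest located minimum at ωB97M-V/def2-TZVP//B3LYP-D3(BJ)/def2-SVP in the gas phase. As to the height of the climb, the blind forecast of 18.0 kcal/mol for the barrier in electronic energy above the reactant at its lowest located minimum at ωB97M-V/def2-TZVP//B3LYP-D3(BJ)/def2-SVP in the gas phase lies 4.8 kcal/mol under the calculated value.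

What happens to that number when the bare electronic energy gives way to other kinds of energy? With zero-point energy comes a barrier of 22.1 kcal/mol in electronic energy with zero-point energy above the reactant at its lowest located minimum at ωB97M-V/def2-TZVP//B3LYP-D3(BJ)/def2-SVP in the gas phase. Enthalpy brings a barrier of 21.9 kcal/mol in enthalpy above the reactant at its lowest located minimum at ωB97M-V/def2-TZVP//B3LYP-D3(BJ)/def2-SVP in the gas phase. The free energy of activation is the free energy of the saddle point minus that of the reactant. The harmonic treatment at the pressure standard state gives a barrier of 21.9 kcal/mol in free energy (harmonic, 1 atm) above the reactant at its lowest located minimum at ωB97M-V/def2-TZVP//B3LYP-D3(BJ)/def2-SVP in the gas phase. The molar standard state gives a barrier of 21.9 kcal/mol in free energy (harmonic, 1 M) above the reactant at its lowest located minimum at ωB97M-V/def2-TZVP//B3LYP-D3(BJ)/def2-SVP in the gas phase. The treatment of the low modes after Grimme gives a barrier of 22.1 kcal/mol in free energy (low modes after Grimme, 1 atm) above the reactant at its lowest located minimum at ωB97M-V/def2-TZVP//B3LYP-D3(BJ)/def2-SVP in the gas phase. Its molar counterpart is a barrier of 22.1 kcal/mol in free energy (low modes after Grimme, 1 M) above the reactant at its lowest located minimum at ωB97M-V/def2-TZVP//B3LYP-D3(BJ)/def2-SVP in the gas phase.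

What does the level of theory do on fixed geometries? The barrier in electronic energy above the reactant at its lowest located minimum in the gas phase, always with the saddle point and the minima on both sides as optimised at B3LYP-D3(BJ)/def2-SVP, comes to 24.6 kcal/mol at B3LYP-D3(BJ)/def2-SVP, 22.9 kcal/mol at B3LYP/6-31G(d), 23.8 kcal/mol at B3LYP-D3(BJ)/def2-TZVP, 25.0 kcal/mol at ωB97X-D/6-311+G(d,p) and 22.8 kcal/mol at ωB97M-V/def2-TZVP. Taken singly, going from B3LYP-D3(BJ)/def2-SVP to B3LYP/6-31G(d)//B3LYP-D3(BJ)/def2-SVP, in electronic energy in the gas phase, lowers the barrier, counted from the reactant at its lowest located minimum, by 1.7 kcal/mol. Next, going from B3LYP-D3(BJ)/def2-SVP to B3LYP-D3(BJ)/def2-TZVP//B3LYP-D3(BJ)/def2-SVP, in electronic energy in the gas phase, moves the barrier, counted from the reactant at its lowest located minimum, by 0.8 kcal/mol, which counts as about the same. Then, going from B3LYP-D3(BJ)/def2-SVP to ωB97X-D/6-311+G(d,p)//B3LYP-D3(BJ)/def2-SVP, in electronic energy in the gas phase, moves the barrier, counted from the reactant at its lowest located minimum, by 0.4 kcal/mol, which counts as about the same.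

Where does the step lead? The path ends with a reaction energy of -22.0 kcal/mol in electronic energy between the minima at the two ends of the path at ωB97M-V/def2-TZVP//B3LYP-D3(BJ)/def2-SVP in the gas phase. The geometry's own level gives a reaction energy of -18.5 kcal/mol in electronic energy between the minima at the two ends of the path at B3LYP-D3(BJ)/def2-SVP in the gas phase. The separated species show a reaction energy of -22.0 kcal/mol in electronic energy between the separate, relaxed molecules of the two sides at ωB97M-V/def2-TZVP//B3LYP-D3(BJ)/def2-SVP in the gas phase. The blind forecast of -22.0 kcal/mol for the reaction energy in electronic energy between the separate, relaxed molecules of the two sides at ωB97M-V/def2-TZVP//B3LYP-D3(BJ)/def2-SVP in the gas phase is exactly the calculated value and counts as a hit.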